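Start with what sits at the reacting atoms in `C/[N:2]=[CH:4]\C.[H]/N=[C:1](/C)[NH2:8]>>[H]/N=[C:1](/C)[N:2](C)[CH:4](C)[NH2:8]`: the imine has a methyl group on N2, and a methyl group and one hydrogen on C4; the amidine has a methyl group, an imino group and the amino nitrogen N8 on C1, and N8 bears two hydrogens. Two carbon-nitrogen bonds form, a carbon-nitrogen bond breaks and a carbon-nitrogen double bond becomes a single bond: this step and the other members of its class, steps that start from two molecules, taken from a public data set and computed anew, share this pattern of bonds. The class takes in which changing bonds share an atom and leaves out all else in a structure; in size the members go up to 10 non-hydrogen atoms.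

Two neutral molecules meet here: `C/[CH:4]=[N:2]\C` is the imine, an open chain with C4-N2 as its double bond, and `[H]/N=[C:1](/C)[NH2:8]` is the amidine, where C1 is the carbon bound to both nitrogen atoms. The amino group changes carbon: the C1-N8 bond breaks and the C4-N8 bond forms. N2 takes up the place on C1: the N2-C1 bond forms, and C4-N2 drops to a single bond. At the saddle point C1, N2, C4 and N8 stand in a ring of four atoms. The product `[H]/N=[C:1](/C)[N:2](C)[CH:4](C)[NH2:8]` has C4-N8 and N2-C1 as its new bonds. N2 now bears three carbon atoms: C1, C4 and its methyl carbon. C4 now bears N2, the amino group, its methyl group and its hydrogen, all by single bonds. C1 now bears N2 where N8 stood.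

The two barriers told here count from the separated molecules; in this class two molecules meet at the saddle point; all at B3LYP-D3(BJ)/def2-SVP, geometries and harmonic frequencies too, as ideal gases at 298.15 K and 1 atm each. To reach a free energy of activation the electronic barrier is corrected for zero-point energy, for thermal enthalpy and, through minus the temperature times its change, for entropy. In electronic energy the barrier is 48.2 kcal/mol, in free energy 62.9 kcal/mol: this step's correction comes to +14.7 kcal/mol. By itself the entropy term is +14.4 kcal/mol: two molecules that moved freely are one unit at the saddle point, and that motion is now vibration. Counted over 102 of the class's steps, the correction has a median of +13.9 kcal/mol; the middle four fifths reach from +12.0 kcal/mol to +15.1 kcal/mol; the step told here lies inside that range. To estimate a further step of this class, add 13.9 kcal/mol to its electronic barrier and expect to be within 1.9 kcal/mol, as for at least four in five counted steps. On this step the rule predicts 62.1 kcal/mol, the calculation finds 62.9 kcal/mol, 0.8 kcal/mol away, inside the margin.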